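Which bonds have to be made and broken in `Br[C:4]#[N+:2][O-:1].O=C1CCC[CH:7]=[C:6]1F>>O=C1CCC[C@@H:7]2[C:4](Br)=[N:2][O:1][C@:6]12F`?

The step drawn here, read from left to right, is a 1,3-dipolar cycloaddition of a nitrile oxide to an alkene.

C4-C7 and O1-C6 are the two bonds to be made, and no bond of the drawn structures has to be broken.

What are the two molecules? The reacting atoms of the nitrile oxide `[O-:1][N+:2]#[C:4]Br` stand in a row: C4, N2, O1. C4 carries bromine and is drawn with a triple bond to N2. N2 carries a formal positive charge and O1 a formal negative charge. The alkene `O=C1CCC[CH:7]=[C:6]1F` is a six-membered ring ketone whose double bond, C7-C6, stands next to the carbonyl group.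

What sits at the reacting atoms of the alkene? C6 bears fluorine and is bonded to the carbonyl carbon. C7 bears a hydrogen and is bonded to a methylene carbon of the ring.

Which end meets which? C4 joins C7 and O1 joins C6, while N2 stays between C4 and O1, bonded to neither alkene carbon. At the saddle point the reacting atoms C4, N2, O1, C6 and C7 form a ring of five atoms.

What becomes of the multiple bonds? C7-C6 drops to a single bond. C4-N2, a triple bond as drawn in the nitrile oxide, is drawn as a double bond in the product, and the formal charges on N2 and O1 are gone.

What is new in the product `O=C1CCC[C@@H:7]2[C:4](Br)=[N:2][O:1][C@:6]12F`? It has a new five-membered ring holding oxygen and nitrogen, fused to the six-membered ketone ring at C7-C6. C4 carries bromine in that ring, C6 now bears both fluorine and O1, and C7 bears a hydrogen and C4; C6 and C7 are drawn as stereocentres.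

Geometries from B3LYP-D3(BJ)/def2-SVP; on them electronic energies in the gas phase, barriers from the separated molecules. 4.2 kcal/mol at B3LYP-D3(BJ)/def2-SVP, 9.8 kcal/mol at ωB97M-V/def2-TZVP: this step's barrier moves by +5.6 kcal/mol between the two. Over 1,453 steps of the class, computed alike, that change has a median of +4.9 kcal/mol; its middle eight tenths run from +3.8 kcal/mol to +5.7 kcal/mol: this step lies inside that span. A next step of this class computed alike: its barrier at B3LYP-D3(BJ)/def2-SVP plus the class's median, give or take 1.1 kcal/mol, is what to expect at ωB97M-V/def2-TZVP: it held in eight of ten or more of these steps. Held against this step: the sum, 9.1 kcal/mol, lies 0.7 kcal/mol from the barrier at ωB97M-V/def2-TZVP, 9.8 kcal/mol: inside the allowance.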